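`C/[CH:1]=[CH:7]/[CH2:3][O:8]/[CH:6]=[CH:5]\C#N>>C[C@H:1]([CH:7]=[CH2:3])[C@@H:5](C#N)[CH:6]=[O:8]`

`CO/[CH:5]=[CH:6]\[O:8][CH2:3]/[CH:7]=[CH:1]/C>>CO[C@@H:5]([C@@H:1](C)[CH:7]=[CH2:3])[CH:6]=[O:8]`

Taken from left to right as drawn, the one reaction is a Claisen-type [3,3]-sigmatropic rearrangement of an allyl vinyl or allyl aryl ether, sulfide or amine and so is the other.

The single change between the two structures is the group on C5: a cyano group in the cyano member, a methoxy group in the methoxy member. On the left-hand side of each reaction stands an open-chain ether, in which O8 links C3 to C6; C3 is a methylene carbon attached to C7, C7 is double-bonded to C1, which bears a methyl group, and C6 is double-bonded to C5. On the right-hand side stands an open-chain aldehyde with a terminal vinyl group. The right-hand side has a new bond C5-C1, and O8-C3 is gone. C6-O8 and C3-C7 each rise to a double bond; C5-C6 and C7-C1 each drop to a single bond. On each side the changed group sits directly on C5, an atom whose bonds change: on the left-hand side on an alkene carbon, on the right-hand side on the carbon next to the aldehyde carbon C6.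

The four numbers rest on the structures optimised at B3LYP-D3(BJ)/def2-SVP; the four reaction energies are electronic energies, computed for the gas phase; which member has the lower, that is the more negative, reaction energy is said only for differences above 1.0 kcal/mol; one definition serves both members: right-hand side less left-hand side, taken between the reactant and the product, each at its lowest located minimum.

At B3LYP-D3(BJ)/def2-SVP the reaction energy of the cyano member is -8.4 kcal/mol and that of the methoxy member -15.8 kcal/mol; the two differ by 7.4 kcal/mol, with the methoxy member the lower.

The cyano member's reaction energy at ωB97M-V/def2-TZVP amounts to -11.2 kcal/mol, the methoxy member's to -18.7 kcal/mol, so that the methoxy member lies 7.5 kcal/mol lower.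

The difference, the methoxy member's reaction energy less the cyano member's, is itself a reaction energy: that of a formal exchange, the methoxy member's reaction run forwards and the cyano member's run backwards.

Putting ωB97M-V/def2-TZVP in place of B3LYP-D3(BJ)/def2-SVP shifts the cyano member's reaction energy by -2.8 kcal/mol and the methoxy member's by -2.9 kcal/mol; the difference between the two changes by 0.1 kcal/mol, from -7.4 kcal/mol to -7.5 kcal/mol.

Within the class (1,459 counted pairs from 1,490 reactions), this change of level shifts a reaction energy by 1.1 kcal/mol and the difference within a pair by 0.7 kcal/mol, median sizes; in eight pairs out of ten the difference changes by at most 1.5 kcal/mol; ranking is possible at B3LYP-D3(BJ)/def2-SVP for 1,071 pairs: at ωB97M-V/def2-TZVP the ranking comes out the same in 929, opposite in 1, too close to call in 141; this pair was itself counted.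

Given a further pair from this class, estimate the difference at ωB97M-V/def2-TZVP by the one at B3LYP-D3(BJ)/def2-SVP; eight times out of ten the two lie within 1.5 kcal/mol; of the 1,071 ranked pairs the ranking survives in 929; for a single reaction energy the median shift is 1.1 kcal/mol, above the difference's 0.7 kcal/mol yet under two times that; agreement between the two settings is counted; the accuracy of either level is a separate matter.

In this pair the difference changes by 0.1 kcal/mol, within the rule's 1.5 kcal/mol; and the methoxy member keeps the lower reaction energy from B3LYP-D3(BJ)/def2-SVP to ωB97M-V/def2-TZVP.

How often such an estimate holds was counted on some computed cases of the class; for further cases it may hold less often.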